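Which bonds does the step `O=C1CC[N+:4](=[CH2:2])[N-:5]1.COB(OC)[C:8]#[CH:3]>>COB(OC)[C:8]1=[CH:3][N:5]2C(=O)CC[N:4]2[CH2:2]1` make and lose, and what does the calculation give for its reaction energy? As drawn, a ring carbonyl group sits on N5, and a boron atom bearing two methoxy groups sits on C8. As drawn, from left to right, this step is a 1,3-dipolar cycloaddition of an azomethine imine to an alkyne. The ring molecule `[CH2:2]=[N+:4]1CCC(=O)[N-:5]1` has five ring atoms: three carbons, N4 and N5. N4 carries the formal positive charge and a double bond to the methylene end C2, which lies outside the ring, while N5 carries the formal negative charge. The other molecule, `[CH:3]#[C:8]B(OC)OC`, is a terminal alkyne with its triple bond between C8 and C3, and C3 is the alkyne carbon that bears a hydrogen. The product side is the single molecule `COB(OC)[C:8]1=[CH:3][N:5]2C(=O)CC[N:4]2[CH2:2]1`, with two five-membered rings that share N4 and N5; the new ring holds C2, C8, C3, N5 and N4. Two bonds form: C2-C8 joins the methylene carbon to the boron-bearing alkyne carbon, and N5-C3 joins the negatively charged nitrogen to the alkyne carbon with the hydrogen. C2-N4 drops to a single bond. C8-C3 is a double bond on the product side. Neither N4 nor N5 carries a formal charge in the product. Energies, geometries and harmonic frequencies alike come from B3LYP-D3(BJ)/def2-SVP, gas phase; the two reaction energies told here are taken between the separate, relaxed molecules of the two sides, as the product side's energy less the reactant side's; the class is one in which two molecules become one; free energies are for ideal gases at 298.15 K, each species at 1 atm. This step's reaction energy is -58.9 kcal/mol in electronic energy and -39.9 kcal/mol in free energy: a correction of +19.0 kcal/mol. The entropy term alone comes to +15.5 kcal/mol: the product is one molecule where two moved and turned freely, and that motion is now vibration; beside the entropy term stands +3.5 kcal/mol of zero-point energy and thermal enthalpy. Taking every class together, over 22,021 computed steps in which two molecules become one, none larger than 28 non-hydrogen atoms, the correction has a median of +18.1 kcal/mol, and four in five lie between +16.1 kcal/mol and +19.7 kcal/mol; where no class is known, add 18.1 kcal/mol to the electronic reaction energy and keep a margin of 2.0 kcal/mol. That count is mostly of cycloadditions, though, and a whole class of any kind can lie outside its margin, often at about 15 kcal/mol. Set apart as this class, 137 counted steps show a median correction of +18.1 kcal/mol, with +16.6 kcal/mol to +19.4 kcal/mol for four in five; the step told here stands inside that range. To estimate the reaction energy in free energy of a further step of this class, add 18.1 kcal/mol to its electronic reaction energy and allow 1.5 kcal/mol, that range's farthest reach from its median; such a margin covers the correction alone and says nothing of how accurate either reaction energy is. Here the rule by the count of molecules yields -40.8 kcal/mol and the calculation -39.9 kcal/mol: a gap of 0.9 kcal/mol, inside that rule's margin of 2.0 kcal/mol. The class's rule yields -58.9 kcal/mol plus 18.1 kcal/mol, that is -40.8 kcal/mol, and leaves 0.9 kcal/mol to the computed -39.9 kcal/mol: inside the class's margin of 1.5 kcal/mol; the two estimates are equally close.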